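The step as drawn is `CC[CH:3]=[C:9]=O.CC(C)(C)[CH:8]=[C:6]=O>>CC[C@H:3]1[C:9](=O)[C@H:8](C(C)(C)C)[C:6]1=O`. The step drawn here, read from left to right, is a [2+2] cycloaddition of two ketenes to a cyclobutane-1,3-dione. Two bonds have to be made, C3-C6 and C9-C8; on the breaking side, C3-C9 and C8-C6 are carbon-carbon double bonds, and each drops to a single bond. The first molecule is a ketene in which C3 bears an ethyl group and one hydrogen, and C9, the central carbon of the cumulated unit, carries the oxygen. The second ketene has a tert-butyl group and one hydrogen on C8, and its oxygen on the central carbon C6. Each new bond runs from the substituted carbon of one ketene to the central carbon of the other. The product is a four-membered ring of C3, C9, C8 and C6, in that sequence, with the two carbonyl groups at C9 and C6 facing each other across it. The ethyl group stays on C3 and the tert-butyl group on C8, and both of these ring carbons are drawn as stereocentres of defined configuration. The geometries are those optimised in the gas phase, and a solvent model enters by single-point energies on them; each barrier stands above the separated molecules; the barriers told here are electronic energies, all at B3LYP-D3(BJ)/def2-SVP. For this step the calculation gives a barrier of 14.0 kcal/mol in the gas phase and of 11.1 kcal/mol in a conductor-like polarizable continuum model of toluene; that makes a shift of -2.9 kcal/mol. In the class as counted, 51 steps, the shifts centre on a median of -2.5 kcal/mol, with eight of ten inside -3.5 kcal/mol to -1.7 kcal/mol; this step is not one of the counted; it lies within that span. Turning to a further step of this class, the barrier in the gas phase less 2.5 kcal/mol serves as the estimate of the one in the conductor-like model of toluene, plus or minus 1.0 kcal/mol, the farthest that the span runs from its median; the margin tells how well the one medium's barrier can stand in for the other's, nothing on the continuum model's accuracy. For the step at hand, 14.0 kcal/mol less 2.5 kcal/mol gives 11.5 kcal/mol, and the calculation in the conductor-like model of toluene has 11.1 kcal/mol; the two lie 0.4 kcal/mol apart, inside the margin; the barrier in the gas phase, left as it is, lies 2.9 kcal/mol from the value computed in the conductor-like model of toluene.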